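`C[Si](C)(C)C[C:9]1=[CH:4][C@H:2](C)[O:5]1>>C[Si](C)(C)C[C:9](/[CH:4]=[CH:2]/C)=[O:5]`

`C[C@@H:2]1[CH:4]=[C:9](OC(F)(F)F)[O:5]1>>C/[CH:2]=[CH:4]/[C:9](OC(F)(F)F)=[O:5]`

As drawn, from left to right, either reaction is a four-electron ring opening of a 2H-oxete.

Same in both: a four-membered ring of O5, C2, C4 and C9, with a double bond between C4 and C9. C2 carries a methyl group and a hydrogen and is a stereocentre; C4 carries one hydrogen. O5-C2 breaks, and that opens the ring; no new bond forms. C9-C4 drops to a single bond. C4-C2 rises to a double bond. O5-C9 rises to a double bond, the carbonyl of the product.

The one change between the two reactions is the group on C9. In the (trimethylsilyl)methyl member, C9 carries a methylene carbon, and that carbon carries a silicon with three methyl groups. In the trifluoromethoxy member, C9 carries an oxygen, and that oxygen carries a carbon with three fluorines. Either way the group stands on a ring atom bonded to O5 and to C4: C9 is next to the breaking bond, and its own two ring bonds change order.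

The products are open chains with a trans double bond between C2 and C4, and the stereocentre at C2 is gone. The (trimethylsilyl)methyl member ends as a ketone, the trifluoromethoxy member as a trifluoromethyl ester, with C9 as the carbonyl carbon in each.

No lower barrier is named where the two lie within 1.0 kcal/mol; the geometries come from the gas phase for both media; the barriers are told in electronic energy, all of them at B3LYP-D3(BJ)/def2-SVP; the zero of both barriers is the reactant at its lowest located minimum.

The barriers in the gas phase are 22.3 kcal/mol for the (trimethylsilyl)methyl member and 18.3 kcal/mol for the trifluoromethoxy member; the trifluoromethoxy member's is the lower by 4.0 kcal/mol.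

In a conductor-like polarizable continuum model of acetonitrile, the (trimethylsilyl)methyl member has a barrier of 20.9 kcal/mol and the trifluoromethoxy member one of 15.9 kcal/mol; between the two lies a gap of 5.0 kcal/mol, the trifluoromethoxy member being the lower.

Between the gas phase and the conductor-like model of acetonitrile the two barriers move by -1.4 kcal/mol (the (trimethylsilyl)methyl member) and -2.4 kcal/mol (the trifluoromethoxy member); taken as the trifluoromethoxy member's barrier less the (trimethylsilyl)methyl member's, the gap is -4.0 kcal/mol in the gas phase and -5.0 kcal/mol in the conductor-like model of acetonitrile, a move of 1.0 kcal/mol.

Taking the counted pairs of the class together, 368 pairs of 264 reactions, the sizes of the moves have these medians: 1.8 kcal/mol for a barrier, 0.4 kcal/mol for a gap; for eight of ten gaps the move is 0.9 kcal/mol or less; among the 296 pairs with a called gap in the gas phase the order is the same in the conductor-like model of acetonitrile for 287, the other way round for none and too close to call for 9; the count holds this pair too.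

When a further pair of the class is taken up, the gap in the conductor-like model of acetonitrile is estimated as the gap in the gas phase, plus or minus 0.9 kcal/mol in eight cases of ten; a single barrier is another matter: its median move, 1.8 kcal/mol, is at least twice the gap's, 0.4 kcal/mol; none of these numbers says how accurate the continuum model is.

Here the gap moves by 1.0 kcal/mol and so lies beyond the 0.9 kcal/mol that eight of ten keep; and the order stands: the lower barrier is the trifluoromethoxy member's in the gas phase and in the conductor-like model of acetonitrile.

How often such an estimate holds was counted on some computed cases of the class; for further cases it may hold less often.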